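The bonds to be made and broken go by the atom labels of this drawing: `C[C:4](Cl)=[C:3]=O.CC(C)[CH:6]=[C:8]=O>>CC(C)[C@H:6]1[C:3](=O)[C@@:4](C)(Cl)[C:8]1=O`. As drawn, from left to right, this step is a [2+2] cycloaddition of two ketenes to a cyclobutane-1,3-dione. Two new bonds are needed: C4-C8 forms and C3-C6 forms. Nothing is broken outright, and what gives way is one double bond in each ketene. C4-C3 drops to a single bond in the ketene that bears the chlorine, where C4 carries a methyl group and the chlorine and C3 carries the oxygen. C6-C8 drops to a single bond in the other ketene, where C6 carries a hydrogen and an isopropyl group and C8 carries the oxygen. Each new bond joins a substituted carbon of one molecule to the oxygen-bearing carbon of the other. The product is a four-membered ring running C6, C3, C4, C8 and back to C6, with the two oxygen-bearing carbons C3 and C8 opposite each other. The drawing gives C4 and C6 each a defined configuration. The structures are the gas-phase ones throughout, and a solvent model is laid on them in single-point calculations; one level serves throughout, B3LYP-D3(BJ)/def2-SVP, and the energies are electronic; every barrier is taken from the separated molecules. From the gas phase to a conductor-like polarizable continuum model of toluene this step's barrier goes from 14.9 kcal/mol to 13.5 kcal/mol: a change of -1.4 kcal/mol. Looking at all 51 counted steps of this class, the same change of medium shifts the barrier by -2.5 kcal/mol in the median, and by -3.5 kcal/mol to -1.7 kcal/mol in eight of ten; this step belongs to those counted and lies above that span. Should a further step of the class come up, to get the barrier in the conductor-like model of toluene, take 2.5 kcal/mol off the one in the gas phase; the margin on that is 1.0 kcal/mol (so far does the span reach from its median); what the margin covers is the shift's spread among the counted steps, not a model's error. With this step's own numbers the rule reads 14.9 kcal/mol less 2.5 kcal/mol, or 12.4 kcal/mol; the barrier computed in the conductor-like model of toluene is 13.5 kcal/mol; the two lie 1.1 kcal/mol apart, outside the margin; with nothing taken off the gap would be 1.4 kcal/mol.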